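A: The forecaster saw the structures, the bonds that change, the level, the medium and the question put to it. It saw no number of the calculation.

B: Then start where it started. What does the drawing show?

A: The step as drawn is `C=[CH:3][CH:4]([CH:1]=[CH2:5])[NH:9]C>>C=[C:3]=[CH:4][CH:1]([CH3:5])[NH:9]C`.

B: Read that for me, atom by atom.

A: In the reactant, C4 carries N9 with its methyl group, and it also carries two vinyl groups, one through C3 and one through C1. C3 holds H3. In the product, N9 is bonded to C1, and the former H3 is bonded to C5, which has become a methyl carbon. C3 and C4 now belong to an allene, with the unlabelled methylene end on C3.

B: So which bonds are in play?

A: C5-H3 and C1-N9 form. C3-H3 and N9-C4 break. C4-C3 rises to a double bond, and C1-C5 drops to a single bond.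

B: What did the forecaster make of all that?

A: The forecaster pictured H3, C3, C4, N9, C1 and C5 as one cyclic array of six atoms. The forecaster reasoned that N9 had to travel across the carbon skeleton during the jump of H3. It argued that the skeleton was not preorganised for two migrating groups. It concluded that such an exchange had no low-lying pathway. A barrier above that of any ordinary pericyclic rearrangement of a diene was expected.

B: And the shape of the transition state, from the same structures?

A: The forecaster reasoned that the barrier would be much larger than the reaction energy. It concluded that the transition state should look balanced and central. H3 was expected to sit near the midpoint between C3 and C5.

B: Now the calculation. How high is the climb?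

A: To fix the terms, what follows is electronic energy at M06-2X/def2-TZVP on geometries from B3LYP-D3(BJ)/def2-SVP in the gas phase wherever nothing else is named, with each barrier counted from the minimum at the reactant end of the path. The calculation gives a barrier of 90.3 kcal/mol in electronic energy above the minimum at the reactant end of the path at M06-2X/def2-TZVP//B3LYP-D3(BJ)/def2-SVP in the gas phase. The blind forecast of 68.0 kcal/mol for the barrier in electronic energy above the minimum at the reactant end of the path at M06-2X/def2-TZVP//B3LYP-D3(BJ)/def2-SVP in the gas phase lies 22.3 kcal/mol under the calculated value.

B: And the energy of the step as a whole?

A: Beside that barrier stands a reaction energy in electronic energy between the minima at the two ends of the path at M06-2X/def2-TZVP//B3LYP-D3(BJ)/def2-SVP in the gas phase that comes to 4.2 kcal/mol.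

B: Take H3 next. What about the bond it leaves?

A: The optimised structures have C3-H3 at 1.10 Å at the reactant end of the path and C3-H3 at 1.39 Å at the transition state. The forecast of 1.42 Å for C3-H3 is 0.03 Å longer than the calculated value and counts as a hit.

B: And the bond it joins?

A: On that side the computed structures show C5-H3 at 1.10 Å at the product end of the path and C5-H3 at 1.49 Å at the transition state. The forecast of 1.40 Å for C5-H3 is 0.09 Å shorter than the calculated value and counts as a hit.

B: What about the two bonds to the nitrogen?

A: The bond it gives up comes with N9-C4 at 1.46 Å at the reactant end of the path and N9-C4 at 1.57 Å at the transition state. Its new bond comes with C1-N9 at 1.45 Å at the product end of the path and C1-N9 at 1.51 Å at the transition state.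

B: Can these bonds go on one common scale, and can the atoms be followed as well?

A: Yes, and by bond order is meant the Wiberg bond order in the IAO basis, by charge the IAO charge, at B3LYP-D3(BJ)/def2-SVP. The nitrogen carries a charge of -0.39 e on N9 at the reactant end of the path and a charge of -0.13 e on N9 at the transition state. The carbon receiving H3 carries a charge of -0.30 e on C5 at the reactant end of the path and a charge of -0.54 e on C5 at the transition state.

B: What do the bonds themselves show at the saddle point?

A: The two new bonds stand at a C5-H3 bond order of 0.43 and a C1-N9 bond order of 0.85. The two old ones stand at a C3-H3 bond order of 0.50 and an N9-C4 bond order of 0.75. Between the carbons the structure has a C4-C3 bond order of 1.14 and a C1-C5 bond order of 1.11.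

B: How far has each of the four come on its way?

A: For the nitrogen, C1-N9 has covered 83% of the way to its product bond order, and N9-C4 has covered 25% of the way to its product bond order. For the hydrogen, C3-H3 has covered 47% of the way to its product bond order, and C5-H3 has covered 45% of the way to its product bond order.

B: How does the path itself run from one end to the other?

A: The path runs in two stages through a single transition state, with no minimum between them. For the hydrogen, along the path C3-H3 and C5-H3 change together. Along the path C5-H3 lags behind C1-N9. For the nitrogen, along the path C1-N9 changes before N9-C4.

B: And the four bonds seen as one set?

A: The four forming and breaking bonds have made 50% of their change in bond order on average at the transition state. The blind forecast that the transition state would be central holds: this is a central transition state.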